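We start at the board with the frontier orbitals of the two molecules, and they need names: partner A is `[CH2-:4]/[N+:2](C)=[CH:3]/C(C)=O`, which bears N2, C3 and C4, and partner B is `[CH2:5]=[N:7]C`, which bears C5 and N7. The setting, unless another is named: electronic energy, B3LYP-D3(BJ)/def2-SVP, the gas phase, with a barrier measured from the complex of the two partners. The calculation places the HOMO of partner A at -5.2 eV and the LUMO of partner A at -1.5 eV. Across from them stand the HOMO of partner B at -6.9 eV and the LUMO of partner B at -0.3 eV.

Now let us write the whole step out: `CC(=O)/[CH:3]=[N+:2](\C)[CH2-:4].C[N:7]=[CH2:5]>>CC(=O)[C@@H:3]1[N:2](C)[CH2:4][N:7](C)[CH2:5]1`. The step drawn here, read from left to right, is a 1,3-dipolar cycloaddition of an azomethine ylide to an imine.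

What do we read off the drawing? Two bonds form, C3-C5 and C4-N7. C5-N7 and N2-C3 each drop to a single bond. The product is drawn with a five-membered ring. C3 carries a carbonyl group that takes no part in the bond changes, while N2 and N7 each carry a methyl group.

We have several open questions. Which pairing of orbitals lies closer? The gap from the HOMO of partner A to the LUMO of partner B, 5.0 eV, is smaller than the gap from the HOMO of partner B to the LUMO of partner A, 5.4 eV. Does charge really flow that way along the path? Do the two new bonds grow in step, or does one of them run ahead? Where on the path does the saddle point lie?

For what comes, bond orders are Wiberg bond orders in the IAO basis and charges are IAO charges. The optimised saddle point carries a single imaginary frequency of 347i cm-1, and its forming bonds measure 2.27 Å for C3-C5 and 2.14 Å for C4-N7 at the transition state. How far has each of them come? C3-C5 has made 35% of its change in bond order, and C4-N7 has made 36% of its change in bond order. C4-N7 and C3-C5 are about equally far along at the transition state. Let us also note a synchronicity of 0.99 at the transition state. Inside the partners, we read C5-N7 with a bond order of 1.58 at the transition state and C4-N2 with a bond order of 1.41. The saddle point is early.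

Let us settle the electrons next. Partner A has given up 0.11 e of charge at the transition state, and partner B has taken up 0.11 e of charge at the transition state.

Now we can turn to energies. What does it cost to bend each partner into shape? The electronic distortion energy of partner A at B3LYP-D3(BJ)/def2-SVP in the gas phase, 12.7 kcal/mol, is larger than that of partner B, 6.3 kcal/mol. Once the bent partners meet, we have an electronic interaction energy of -17.6 kcal/mol between the two distorted partners at the transition state at B3LYP-D3(BJ)/def2-SVP in the gas phase.

How high is the step, then? The calculation arrives at a barrier that comes to 10.1 kcal/mol in electronic energy above the complex of the two partners at B3LYP-D3(BJ)/def2-SVP in the gas phase. And where does the step end? Our last entry on the board is a -30.7 kcal/mol reaction energy in electronic energy between the minima at the two ends of the path at B3LYP-D3(BJ)/def2-SVP in the gas phase. For steps of this kind the more reliable ωB97M-V/def2-TZVP puts the reaction energy about 8 kcal/mol lower than B3LYP-D3(BJ)/def2-SVP does, which would make it about -39 kcal/mol for this step.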